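The alkene `CCO[C:4]1=[CH:3]CCC1` is a five-membered carbon ring with one double bond. That double bond joins C4, which bears the ethoxy group, to C3, which bears a single hydrogen; each of the two also carries a ring methylene. The partner `[CH:7]#[N+:6][S-:2]` is a chain of three atoms: C7 carries one hydrogen and is triply bonded to N6, which has a formal positive charge, and N6 is bonded to S2, which has a formal negative charge.

Two bonds form on each path, and the two ends of the chain can meet the double bond in two orientations. The path with the ethoxy-bearing carbon at sulfur, drawn as `[CH:7]#[N+:6][S-:2].CCO[C:4]1=[CH:3]CCC1>>CCO[C@@:4]12CCC[C@@H:3]1[CH:7]=[N:6][S:2]2`, forms C7-C3 and S2-C4 and gives `CCO[C@@]12CCC[C@@H]1C=NS2`. The path with the ethoxy-bearing carbon at carbon, drawn as `[CH:7]#[N+:6][S-:2].CCO[C:4]1=[CH:3]CCC1>>CCO[C@@:4]12CCC[C@@H:3]1[S:2][N:6]=[CH:7]2`, forms C7-C4 and S2-C3 and gives `CCO[C@:4]12[CH:7]=[N:6][S:2][C@H:3]1CCC2`. On both paths C3-C4 drops to a single bond and C7-N6 drops to a double bond. Both products keep the ethoxy group on C4, and both contain the new ring of C3, C4, S2, N6 and C7.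

The forecaster reasoned that the strong donor on the alkene would put the interaction of its filled orbital with the empty orbital of the dipole in control of the barrier. It reasoned that the oxygen would place the large orbital coefficient and the nucleophilic character on C3 and leave C4 electron-poor. The forecaster thought that C7 would be the electrophilic end of the dipole and that S2 would be its nucleophilic end. Matching these ends would pair C3 with C7 and S2 with C4. The forecaster argued that the long bond from sulfur would reach the quaternary C4 more easily than a short carbon-carbon bond would. It expected that the oxygen lone pair would support the partial positive charge on C4 as sulfur approached. The forecaster judged that the opposite pairing would mismatch both the coefficients and the polarities. The forecaster expected that the path with the ethoxy-bearing carbon at sulfur would have the lower barrier, and it guessed a size for the gap to the other path.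

Barriers are counted from the separated molecules; unless something else is named they are given in electronic energy, in the gas phase, at ωB97M-V/def2-TZVP//B3LYP-D3(BJ)/def2-SVP. The order of the two paths: the blind forecast that the ethoxy-bearing carbon at sulfur path would have the lower barrier holds: the barrier in electronic energy above the separated molecules at ωB97M-V/def2-TZVP//B3LYP-D3(BJ)/def2-SVP in the gas phase on the ethoxy-bearing carbon at carbon path, 13.0 kcal/mol, is higher than that on the ethoxy-bearing carbon at sulfur path, 8.3 kcal/mol. The blind forecast of 4.0 kcal/mol for the gap by which the ethoxy-bearing carbon at sulfur path would lie below the other, both barriers taken in electronic energy above the separated molecules at ωB97M-V/def2-TZVP//B3LYP-D3(BJ)/def2-SVP in the gas phase, came out 0.7 kcal/mol too small, which counts as a hit.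

The ethoxy-bearing carbon at sulfur path is favoured over the ethoxy-bearing carbon at carbon path, of the paths computed. The barrier in electronic energy above the separated molecules at ωB97M-V/def2-TZVP//B3LYP-D3(BJ)/def2-SVP in the gas phase of the ethoxy-bearing carbon at carbon path lies 4.7 kcal/mol above that of the ethoxy-bearing carbon at sulfur path. For comparison, the barrier in electronic energy above the separated molecules at B3LYP-D3(BJ)/def2-SVP in the gas phase on the ethoxy-bearing carbon at carbon path, 7.3 kcal/mol, is higher than that on the ethoxy-bearing carbon at sulfur path, 1.9 kcal/mol. Between the two ends of each path, the reaction energy in electronic energy between the separate, relaxed molecules of the two sides at ωB97M-V/def2-TZVP//B3LYP-D3(BJ)/def2-SVP in the gas phase on the ethoxy-bearing carbon at sulfur path, -52.0 kcal/mol, and that on the ethoxy-bearing carbon at carbon path, -51.1 kcal/mol, are about the same.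

Next comes the comparison of the two transition states. The bond orders are of Wiberg's kind, in the IAO basis and the charges are IAO charges, at B3LYP-D3(BJ)/def2-SVP. The transition state is early in both paths. How far have the forming bonds come on each path? The mean share of their change in bond order that the two forming bonds have made at the transition state of the ethoxy-bearing carbon at carbon path, 30%, is larger than that at the transition state of the ethoxy-bearing carbon at sulfur path, 22%. Within the path with the ethoxy-bearing carbon at sulfur, the two new bonds can be compared directly: at the transition state of the ethoxy-bearing carbon at sulfur path, S2-C4 is less advanced than C7-C3. How evenly do the two bonds form on each path? The synchronicity at the transition state of the ethoxy-bearing carbon at carbon path, 0.87, is larger than that at the transition state of the ethoxy-bearing carbon at sulfur path, 0.62.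

The charges remain, starting with the two carbons of the double bond. The calculation shows C4 with a charge of 0.24 e at the transition state of the ethoxy-bearing carbon at sulfur path beside C3 with a charge of -0.21 e. The other path shows C4 with a charge of 0.17 e at the transition state of the ethoxy-bearing carbon at carbon path beside C3 with a charge of -0.18 e. At the terminal carbon of the chain, the charge on C7 at the transition state of the ethoxy-bearing carbon at sulfur path, -0.04 e, and that at the transition state of the ethoxy-bearing carbon at carbon path, -0.05 e, are about the same. At the sulfur terminus, the charge on S2 at the transition state of the ethoxy-bearing carbon at sulfur path, -0.13 e, is more negative than that at the transition state of the ethoxy-bearing carbon at carbon path, -0.02 e. Does the charge on S2 at the transition state go along with the barrier?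

In this pair the lower barrier in electronic energy above the separated molecules at ωB97M-V/def2-TZVP//B3LYP-D3(BJ)/def2-SVP in the gas phase goes with the more negative charge on S2 at the transition state.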